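`CC/[CH:1]=[CH:8]/[O:4][CH2:2][C:3]#[CH:7]`

A: Look at the groups first. An ethyl group sits on C1, and C1 is doubly bonded to C8. C8 carries the ether oxygen O4. O4 is bonded to the methylene carbon C2, and C2 to the alkyne carbon C3, whose partner C7 is the terminal carbon. The reaction as drawn: `CC/[CH:1]=[CH:8]/[O:4][CH2:2][C:3]#[CH:7]>>CC[C@H:1]([CH:7]=[C:3]=[CH2:2])[CH:8]=[O:4]`.

B: And the step itself?

A: The step drawn here, read from left to right, is a propargyl Claisen-type [3,3]-sigmatropic rearrangement to an allene.

B: Which bonds must change?

A: C1-C7 forms and O4-C2 breaks. C8-O4 rises to a double bond, C2-C3 rises to a double bond, C3-C7 drops to a double bond, and C1-C8 drops to a single bond. The reacting atoms form a ring of six atoms at the transition state.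

B: What would one expect from the structures alone?

A: The forecaster pictured a single pericyclic event through one cyclic transition state. It expected no intermediate and a path with a single stage.

B: And the height?

A: The forecaster reasoned that the alkyne end C7 should be a less willing partner than a simple alkene, because its pi bond would have to distort. It expected a barrier a little above that of the plain alkene analogue.

B: The two drawn bonds?

A: The forecaster reasoned that O4 should be a good leaving partner, so O4-C2 would change before C1-C7 within the same motion. It expected both partial bonds to reach similar completion at a transition state in a central position.

B: Now the calculation. How many stages does the path have?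

A: The blind forecast that the path would run in one stage holds: the path has a single stage.

B: What are the conventions for the numbers?

A: For the energies, the level is B3LYP-D3(BJ)/def2-SVP in the gas phase and the energies are given in electronic energy, unless something else is named; a barrier is counted from the minimum at the reactant end of the path. By bond order is meant the Wiberg bond order in the IAO basis.

B: Take C1-C7 and O4-C2. Where do they stand on the way up?

A: At 26% of the stretch of the path in which the bonds change the electronic energy at B3LYP-D3(BJ)/def2-SVP in the gas phase is 22.2 kcal/mol above the minimum at the reactant end of the path, with C1-C7 at 2.32 Å (bond order 0.17), O4-C2 at 1.57 Å (0.78).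

B: Where does the transition state lie?

A: The transition state comes at 41% of the stretch of the path in which the bonds change. The blind forecast that the transition state would be central does not hold: the two forming and breaking bonds have made 39% of their change in bond order at the transition state, on average: by that measure (under 40% early, over 60% late) it is early; where it lies on the way, in per cent of the stretch, is another measure.

B: How high is that point?

A: The calculation gives a 30.0 kcal/mol barrier in electronic energy above the minimum at the reactant end of the path at ωB97M-V/def2-TZVP//B3LYP-D3(BJ)/def2-SVP in the gas phase. Beside it stands a 25.7 kcal/mol barrier in electronic energy above the minimum at the reactant end of the path at B3LYP-D3(BJ)/def2-SVP in the gas phase. The blind forecast of 31.0 kcal/mol for the barrier in electronic energy above the minimum at the reactant end of the path at B3LYP-D3(BJ)/def2-SVP in the gas phase came out 5.3 kcal/mol too high.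

B: Do C1-C7 and O4-C2 change together or one after the other?

A: O4-C2 is half changed at 46% of the stretch of the path in which the bonds change, and C1-C7 is half changed at 51% of that stretch. The blind forecast that O4-C2 would change before C1-C7 along the path stays open: the calculation does not settle it.

B: What do C1-C7 and O4-C2 show on the far side of the saddle point?

A: At 96% of the stretch of the path in which the bonds change the electronic energy at B3LYP-D3(BJ)/def2-SVP in the gas phase is 6.3 kcal/mol below the minimum at the reactant end of the path, with C1-C7 at 1.59 Å (bond order 0.91), O4-C2 at 2.38 Å (0.04). The point at 96% of that stretch is not the path's end: its energy stands 17.8 kcal/mol above the minimum at the product end of the path. The step has a -24.1 kcal/mol reaction energy in electronic energy between the minima at the two ends of the path at B3LYP-D3(BJ)/def2-SVP in the gas phase.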